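`C=[C:5]=[CH:9][C:2](=C)[C:1](C)(C)[CH3:6]`

A tert-butyl group and a terminal methylene group sit on C2, and C2 is joined to C9, the end of an allene unit, in `C=[C:5]=[CH:9][C:2](=C)[C:1](C)(C)[CH3:6]>>C[C:1](C)=[CH2:6].C=[CH:5][CH:9]=[C:2]=C`. In this step a carbon-hydrogen bond forms, a carbon-carbon bond breaks, a carbon-hydrogen bond breaks, two carbon-carbon single bonds become double bonds and a carbon-carbon double bond becomes a single bond; the steps of its class, steps that start from one molecule, taken from two public data sets and computed anew, all share this pattern of bonds between the same elements. For the class it counts which bonds change and which of them share an atom, nothing else in the molecule; no member has more than 10 non-hydrogen atoms. The reactant is one acyclic hydrocarbon. C1 is the quaternary carbon of the tert-butyl group: it bears two methyl groups and C6, a third methyl carbon, and its fourth bond goes to C2. C6 carries H6 among its three hydrogens. C9 bears one hydrogen and a double bond to C5. C5, the central carbon of the allene, has no hydrogen, and its other double bond runs to a terminal methylene group. C6 and C5 are the two ends of the five-carbon chain C6, C1, C2, C9, C5. The C6-H6 bond breaks and the C5-H6 bond forms. The C1-C2 bond breaks, and this cleavage parts the molecule into two. C1-C6 rises to a double bond, C2-C9 rises to a double bond, and C9-C5 drops to a single bond. At the saddle point the reacting atoms H6, C6, C1, C2, C9 and C5 form a ring of six atoms. The products are isobutene, whose C6 is now a methylene end, and a vinylallene, in which C5 bears the former H6 and C2 is the central carbon of a new allene unit. The two barriers are taken from the minimum at the reactant end of the path; one level serves throughout, B3LYP-D3(BJ)/def2-SVP, for geometries and harmonic frequencies too; free energies are for an ideal gas at 1 atm, 298.15 K; in this class one molecule passes through the saddle point. To reach a free energy of activation the electronic barrier is corrected for zero-point energy, for thermal enthalpy and, through minus the temperature times its change, for entropy. A correction of -4.7 kcal/mol leads from this step's barrier of 64.7 kcal/mol in electronic energy to 60.0 kcal/mol in free energy. Taken alone the entropy term amounts to -0.5 kcal/mol; with one molecule, translation is kept and rotation nearly so, and what changes is vibration. 41 steps counted for the class: a median correction of -3.9 kcal/mol, four in five between -5.4 kcal/mol and -2.7 kcal/mol; this step's correction lies inside that range. An estimate for a further step of the class: its electronic barrier with 3.9 kcal/mol taken off, give or take 1.5 kcal/mol; at least four counted steps in five bear that out. The rule's answer for this step is 60.8 kcal/mol, the calculated barrier 60.0 kcal/mol; they part by 0.8 kcal/mol: inside the margin. This step's electronic barrier is better taken from ωB97M-V/def2-TZVP, which on the same geometries gives 73.7 kcal/mol.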